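`COC(=O)[c:7]1c(=O)o[cH:5][cH:4][cH:9]1.CO[CH:8]=[CH2:6]`

Two bonds to make, none to break outright: C7-C8 and C5-C6 form in `COC(=O)[c:7]1c(=O)o[cH:5][cH:4][cH:9]1.CO[CH:8]=[CH2:6]>>COC(=O)[C@@:7]12C(=O)O[C@@H:5]([CH:4]=[CH:9]1)[CH2:6][C@H:8]2OC`. As drawn, from left to right, this step is a Diels-Alder reaction of a 2-pyrone with an alkene.

Notes for later, read straight off the drawing. The diene is `COC(=O)[c:7]1[cH:9][cH:4][cH:5]oc1=O`, a six-membered ring with one ring oxygen and one ring carbonyl carbon joined to each other. The other four ring atoms run C7, C9, C4, C5. C7 is bonded to the ring carbonyl carbon, C5 to the ring oxygen, and these two atoms are the ends of the diene.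

What sits on them differs. C7 has no hydrogen: it bears the methyl ester group, and so two carbonyl carbons are attached to it, the ester one and the ring one. C5 has one hydrogen and the ring oxygen. C9 and C4, the inner diene carbons, carry one hydrogen each and no other group.

The alkene is `[CH2:6]=[CH:8]OC`. C8 bears a methoxy group and one hydrogen, while C6 is a methylene end with no substituent. The pairing as drawn joins C7, the ester-bearing carbon, to C8, the methoxy-bearing carbon, and joins C5, the oxygen-bearing carbon, to the methylene end C6.

Now the bonds that change without being made or lost. C8-C6 drops to a single bond. In the pyrone ring, C7-C9 drops to a single bond and C4-C5 drops to a single bond, while C9-C4 rises to a double bond.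

The product is `COC(=O)[C@@:7]12[CH:9]=[CH:4][C@@H:5]([CH2:6][C@H:8]1OC)OC2=O`, a bridged bicycle with C7 and C5 as bridgeheads. Three two-atom bridges link them: C9-C4, now the alkene; C8-C6, now saturated and carrying the methoxy group on C8; and the lactone bridge, with the ring carbonyl carbon on C7 and the ring oxygen on C5. The ester group stays on C7. Nothing leaves in this step: every atom of both reactants ends up in the product. The drawing also fixes a configuration at C7, C5 and C8.

A bond's progress is the share made of its change in Wiberg bond order from end to end of the path; the energies, electronic, in the gas phase, at B3LYP-D3(BJ)/def2-SVP, count from the complex of the two partners. 17.0 kcal/mol up to the saddle point, -16.3 kcal/mol from end to end of the path. The saddle point has C7-C8 at 2.68 Å (bond order 0.17) and C5-C6 at 1.96 Å (bond order 0.52). At the saddle point the two forming bonds have come 35% of their way on the mean; its class, 181 steps computed alike, has a median of 40%, with eight of ten from 37% to 43%: this step lies under the lower end of that span. Up to a reaction energy of -14.4 kcal/mol, their median, these steps make up the more downhill half, with saddle points at a median of 40%; the other half at 41%: within a point of each other: in this class the two halves do not part; this step is of the more downhill half. Its class beside two others computed alike, in the order of their median reaction energies; each gives that median and the median of how far the bonds have come at the saddle points: a 1,3-dipolar cycloaddition of a nitrile ylide to an imine, 35 steps: -56.2 kcal/mol, 26%; this step's class, 181 steps: -14.4 kcal/mol, 40%; a loss of carbon dioxide from a 4-alkylidene beta-lactone to an allene, 60 steps: -3.3 kcal/mol, 61%. A next step of this step's class has 3 points to allow for around the class's median: eight of ten or more of its steps keep within that. B3LYP-D3(BJ)/def2-SVP puts this step's reaction energy too high: on the same geometries ωB97M-V/def2-TZVP gives -23.8 kcal/mol. At ωB97M-V/def2-TZVP the median reaction energy for this step's class would be about -21 kcal/mol in place of -14.4 kcal/mol.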